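Look at this drawing with me, and start with the groups on the reacting atoms: `COC(=O)[C:3]#[N+:9][S-:4].C[C:2](C)=[CH:6]OC(F)(F)F>>COC(=O)[C:3]1=[N:9][S:4][C@@H:6](OC(F)(F)F)[C:2]1(C)C`. As drawn, from left to right, this step is a 1,3-dipolar cycloaddition of a nitrile sulfide to an alkene.

On the left you have two molecules. In the nitrile sulfide, C3 carries a methyl ester group and has a triple bond to N9, which is bonded to S4; the formal plus charge stands on N9 and the formal minus charge on S4. In the alkene, C2 carries two methyl groups. What sits on C6, the other end of the double bond? One hydrogen and a trifluoromethoxy group, attached through its oxygen.

On the right you have one neutral molecule, and it contains a five-membered ring. What is new in it? C3-C2 forms, joining the carbon with the ester group to the carbon with the two methyl groups. S4-C6 forms as well, joining the sulfur to the carbon with the trifluoromethoxy group. And what is gone? Neither molecule loses a connection between two of its atoms; the change lies in two multiple bonds. C2-C6 drops to a single bond, and C3-N9, triple on the left, is drawn double on the right. Both formal charges are gone too. Now look at C6 in the product: its partners are S4, C2, the oxygen and a hydrogen, four different neighbours, and the drawing gives this centre a defined configuration.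

One set of geometries, optimised at B3LYP-D3(BJ)/def2-SVP, serves both levels; the comparison is of electronic energies in the gas phase; reaction energies are differences between the separate, relaxed molecules of the two sides. The reaction energy of this step is -45.7 kcal/mol at B3LYP-D3(BJ)/def2-SVP, -56.2 kcal/mol at ωB97M-V/def2-TZVP: the reaction energy shifts by -10.5 kcal/mol. Among the 792 steps counted for this class, the shift has its median at -7.6 kcal/mol; -9.4 kcal/mol to -6.3 kcal/mol holds eight of ten; this step, one of those counted, lies under that span. On a further step of the class, take 7.6 kcal/mol off the value at B3LYP-D3(BJ)/def2-SVP, and the result estimates its reaction energy at ωB97M-V/def2-TZVP, give or take 1.8 kcal/mol (how far the span above reaches from its median); the margin tells how well the one level can stand in for the other in this class, not how accurate either is. Worked on this step, -45.7 kcal/mol less 7.6 kcal/mol makes -53.3 kcal/mol, where ωB97M-V/def2-TZVP gives -56.2 kcal/mol, 2.9 kcal/mol away, outside the margin.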